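`[CoH:3]<-1(<-[C-:2]#[O+])(<-[C-]#[O+])(<-[P:5](C)(C)C)<-[CH:1](=[CH2:4]1)CSC1=N/C(C(S1)=O)=C\c1c(cccc1)Br`

The organic partner is an allyl thioether of a thiazolone ring carrying a bromobenzylidene group, and its alkene C1-C4 sits side-on on Co3, beside the hydride H3: `[CoH:3]<-1(<-[C-:2]#[O+])(<-[C-]#[O+])(<-[P:5](C)(C)C)<-[CH:1](=[CH2:4]1)CSC1=N/C(C(S1)=O)=C\c1c(cccc1)Br>>[Co:3](<-[P:5](C)(C)C)([CH2:4][CH2:1]CSC1=N/C(C(=O)S1)=C\c1c(cccc1)Br)(<-[C-]#[O+])<-[C-:2]#[O+]`

What happens here is a hydride shift from cobalt to the inner carbon of a bound alkene. The ligands of Co3 at the start include trimethylphosphine and two carbon monoxide ligands. The alkene starts lined up with the bond from Co3 to H3, and at the start P5 stands opposite H3 on Co3, and at the end it still stands opposite H3. Behind energies and structures stands OrbMol v2, a neural network potential; OrbMol v2 imitates ωB97M-V/def2-TZVPD, and a small network taught at this level on similar steps corrected energies and geometries alike. The complex was computed as a singlet at all three points, and one arrangement of the ligands was computed.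

The forecaster had the drawing, the kind of step, the method and a note on the starting form, but no number. The forecaster noted the electron-rich phosphine and the carbon monoxide ligands that drew density away through back-donation, and judged the centre small and soft, with the hydride already beside the alkene and little reorganisation needed. It reasoned that strong donation from the phosphine weakened Co3-H3 and made the hydride mobile, while richer back-donation held the alkene more firmly in the starting minimum and offset this a little. It expected some steric cost and a slight electronic drag at C1, which carries the sulfur-bearing chain, against little crowding at the terminal C4. It judged that the remote thiazolone and bromoaryl portion barely mattered, apart from weak dispersion contacts. It recalled that first-row hydride insertions of this kind ran easily and that the product tended to keep a close contact between the metal and the new carbon-hydrogen bond. It therefore predicted a modest barrier and a fairly early to middling saddle point, with Co3-H3 stretched only a little and C1-H3 still long.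

C1-H3 forms, and Co3-H3 and Co3-C1 pass into an agostic contact. Energies are gas-phase electronic energy, counted from the starting form. The path crosses a 2.5 kcal/mol barrier. The path started from one initial conformer. The guess for the barrier, 8.5 kcal/mol, turned out 6.0 kcal/mol too high. End minus start is -0.1 kcal/mol, too little to call one the lower. In one direction, forward or back, the barrier is near the error of the method. Zero-point energy is missing from the electronic energies, while a hydrogen moves in this step.

How far has H3 moved onto C1 at the top of the barrier? At the top of the barrier C1-H3 is 1.61 Å, in the final form 1.23 Å, and the guess for C1-H3 in the transition structure, 1.68 Å, proved 0.07 Å too long. Co3-H3 moves from 1.47 Å in the starting form to 1.50 Å at the top of the barrier and to 1.63 Å in the final form; the guess for Co3-H3 at the saddle point, 1.52 Å, turned out 0.02 Å too long. Co3-C1 goes from 2.17 Å in the starting form to 2.12 Å at the top of the barrier and to 2.14 Å in the final form. Co3-C4 passes from 2.07 Å at the top of the barrier to 1.97 Å in the final form; at the top of the barrier C1-C4 stands at 1.40 Å; it is 1.37 Å in the starting form and 1.47 Å in the final form. The final form carries C4 on Co3 in an alkyl chain that ends in the thiazolone, with the phosphine and both carbon monoxide ligands still on the metal. Co3-P5 is 2.19 Å in the starting form, 2.16 Å at the top of the barrier and 2.13 Å in the final form; Co3-C2 goes from 1.76 Å in the starting form to 1.77 Å at the top of the barrier and to 1.81 Å in the final form. At the end H3 and C1 are held by Co3 in an agostic contact, which the drawing does not show. No other reactive group of the molecule was examined. Just this one step of the cycle was calculated. The calculation did not choose which carbon ends on cobalt; the drawing set it.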